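`CC[n:3]1[n:6][c:8](-c2ccco2)[o:7][c:9]1=O`

Start with the ring, as I would at the bench. It has five atoms, with an ethyl group on N3 and a furan ring on C8. C9 is the carbonyl carbon, bonded to N3 and to O7, and N6 links N3 to C8.

The reaction as drawn is `CC[n:3]1[n:6][c:8](-c2ccco2)[o:7][c:9]1=O>>CC[N-:3][N+:6]#[C:8]c1ccco1.O=[C:9]=[O:7]`. As drawn, from left to right, this step is a loss of carbon dioxide from a 1,3,4-oxadiazol-2(3H)-one to a nitrile imine.

Two bonds break, C8-O7 and N3-C9. C9 leaves with O7 and its carbonyl oxygen as `O=[C:9]=[O:7]`, and C9-O7 rises to a double bond. The rest of the ring opens into the chain `CC[N-:3][N+:6]#[C:8]c1ccco1`, with the ethyl group at one end and the furan ring at the other. In that drawing, N3 bears a negative formal charge, N6 a positive one, and N6 and C8 share a triple bond.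

How high is the barrier to pulling these two bonds apart? And how much does that number depend on the level behind it? The saddle point and the minima on both sides were optimised at B3LYP-D3(BJ)/def2-SVP, and every other level here is a single point on those geometries.

The level is B3LYP-D3(BJ)/def2-SVP in the gas phase, the energies are given in electronic energy and a barrier is counted from the reactant at its lowest located minimum, unless something else is named. On that footing, the calculation finds a barrier that comes to 51.5 kcal/mol above the reactant at its lowest located minimum, in electronic energy at B3LYP-D3(BJ)/def2-SVP in the gas phase. The first single point gives a barrier that comes to 51.4 kcal/mol above the reactant at its lowest located minimum, in electronic energy at B3LYP/def2-SVP//B3LYP-D3(BJ)/def2-SVP in the gas phase. The second, with another functional and another basis set, gives a barrier that comes to 57.7 kcal/mol above the reactant at its lowest located minimum, in electronic energy at M06-2X/def2-TZVP//B3LYP-D3(BJ)/def2-SVP in the gas phase.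

Now the two sides of the equation. What reaction energy belongs to the ring on the left and the pair of molecules on the right? The geometry's own level has a reaction energy that comes to 45.8 kcal/mol between the separate, relaxed molecules of the two sides, in electronic energy at B3LYP-D3(BJ)/def2-SVP in the gas phase. From the first single point comes a reaction energy that comes to 41.1 kcal/mol between the separate, relaxed molecules of the two sides, in electronic energy at B3LYP/def2-SVP//B3LYP-D3(BJ)/def2-SVP in the gas phase. The second single point yields a reaction energy that comes to 48.0 kcal/mol between the separate, relaxed molecules of the two sides, in electronic energy at M06-2X/def2-TZVP//B3LYP-D3(BJ)/def2-SVP in the gas phase.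

How far do the barriers sit from the geometry's own level? Take the single points in the same order. At B3LYP-D3(BJ)/def2-SVP, in electronic energy, the D3(BJ) dispersion term moves the barrier, counted from the reactant at its lowest located minimum, by 0.1 kcal/mol: the two values count as about the same. For the second single point, with B3LYP-D3(BJ)/def2-SVP as the reference, M06-2X/def2-TZVP//B3LYP-D3(BJ)/def2-SVP gives a barrier, counted from the reactant at its lowest located minimum, that is 6.2 kcal/mol higher, in electronic energy in the gas phase.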